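In `CO[c:8]1o[cH:2][cH:4][cH:1]1` a methoxy group sits on the ring carbon C8, next to the ring oxygen, and the other carbon beside that oxygen, C2, carries a hydrogen. In `C/[N:7]=[CH:9]/c1ccncc1` the imine carbon C9 bears a pyridine ring and a hydrogen, while N7 bears a methyl group. The step as drawn is `CO[c:8]1o[cH:2][cH:4][cH:1]1.C/[N:7]=[CH:9]/c1ccncc1>>CO[C@:8]12O[C@H:2]([CH:4]=[CH:1]1)[C@H:9](c1ccncc1)[N:7]2C`. As drawn, from left to right, this step is a hetero-Diels-Alder reaction of a diene with a heterodienophile. Two bonds form, C2-C9 and C8-N7, and the reacting atoms form a ring of six atoms in an endo transition state. In the drawn product the ring oxygen bridges C2 and C8, C4-C1 rises to a double bond, C9-N7 drops to a single bond, and C2-C4 and C1-C8 each drop to a single bond.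

What does it cost to reach the saddle point, and where does the balance lie at the end? From the structures, the forecaster reasoned that the furan ring would have to give up its special ring stabilisation. It argued that the imine would be a poorer partner than an activated alkene, with nothing present to protonate or coordinate the nitrogen. For the end of the step, the forecaster reasoned that two new sigma bonds should gain energy. It thought that the lost ring stabilisation and the bicyclic frame would take a share of that gain back. The forecaster concluded that the product side should still lie below the reactants.

The calculation now takes over. The level is ωB97M-V/def2-TZVP//B3LYP-D3(BJ)/def2-SVP in the gas phase, the energies are given in electronic energy and a barrier is counted from the separated molecules, unless something else is named. For the saddle point it finds a barrier of 24.4 kcal/mol in electronic energy above the separated molecules at ωB97M-V/def2-TZVP//B3LYP-D3(BJ)/def2-SVP in the gas phase. On the height of that climb, the blind forecast of 28.0 kcal/mol for the barrier in electronic energy above the separated molecules at ωB97M-V/def2-TZVP//B3LYP-D3(BJ)/def2-SVP in the gas phase turned out 3.6 kcal/mol too high.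

This number belongs to one level among several. Level after level on the same structures (the saddle point and the minima on both sides, from B3LYP-D3(BJ)/def2-SVP), the barrier in electronic energy above the separated molecules in the gas phase reads 22.6 kcal/mol at B3LYP-D3(BJ)/def2-SVP, 22.0 kcal/mol at B3LYP-D3(BJ)/6-31G(d), 25.9 kcal/mol at M06-2X/def2-TZVP, 18.6 kcal/mol at PBE0-D3(BJ)/def2-SVP and 24.4 kcal/mol at ωB97M-V/def2-TZVP. Each entry can be set against the level that supplied the geometries. On one side, set against B3LYP-D3(BJ)/def2-SVP, M06-2X/def2-TZVP//B3LYP-D3(BJ)/def2-SVP raises the barrier, counted from the separated molecules, by 3.3 kcal/mol; both barriers are in electronic energy in the gas phase. On the other, set against B3LYP-D3(BJ)/def2-SVP, PBE0-D3(BJ)/def2-SVP//B3LYP-D3(BJ)/def2-SVP lowers the barrier, counted from the separated molecules, by 4.0 kcal/mol; both barriers are in electronic energy in the gas phase. Finally, set against B3LYP-D3(BJ)/def2-SVP, B3LYP-D3(BJ)/6-31G(d)//B3LYP-D3(BJ)/def2-SVP moves the barrier, counted from the separated molecules, by 0.6 kcal/mol: the two values count as about the same; both barriers are in electronic energy in the gas phase.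

The medium is the last thing varied here. For acetonitrile, the barrier, counted from the separated molecules, moves by 0.5 kcal/mol on the way from the gas phase into a conductor-like polarizable continuum model of acetonitrile, at B3LYP-D3(BJ)/def2-SVP, in electronic energy: the two values count as about the same, and the barrier, counted from the separated molecules, moves by 0.1 kcal/mol on the way from the gas phase into the SMD (solvation model based on density) continuum model of acetonitrile, at B3LYP-D3(BJ)/def2-SVP, in electronic energy: the two values count as about the same. Turning to toluene, the barrier, counted from the separated molecules, moves by 0.3 kcal/mol on the way from the gas phase into a conductor-like polarizable continuum model of toluene, at B3LYP-D3(BJ)/def2-SVP, in electronic energy: the two values count as about the same, and the barrier, counted from the separated molecules, moves by 0.2 kcal/mol on the way from the gas phase into the SMD (solvation model based on density) continuum model of toluene, at B3LYP-D3(BJ)/def2-SVP, in electronic energy: the two values count as about the same.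

Where does the step lead? The path ends with a reaction energy that comes to 3.4 kcal/mol in electronic energy between the minima at the two ends of the path at ωB97M-V/def2-TZVP//B3LYP-D3(BJ)/def2-SVP in the gas phase. The same two minima carry a reaction energy that comes to 10.9 kcal/mol in electronic energy between the minima at the two ends of the path at B3LYP-D3(BJ)/def2-SVP in the gas phase. The step also has a reaction energy that comes to -6.7 kcal/mol in electronic energy between the separate, relaxed molecules of the two sides at ωB97M-V/def2-TZVP//B3LYP-D3(BJ)/def2-SVP in the gas phase. The blind forecast of -6.0 kcal/mol for the reaction energy in electronic energy between the separate, relaxed molecules of the two sides at ωB97M-V/def2-TZVP//B3LYP-D3(BJ)/def2-SVP in the gas phase turned out 0.7 kcal/mol too high, which counts as a hit.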